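`C=[C:1]1C[C@@:7]1(O)/[CH:4]=[NH+:9]\[CH-:2]C`

I start with the bonds. C2-C1 forms. C7-C1 breaks. That is the skeleton of the step, and I write it out whole: `C=[C:1]1C[C@@:7]1(O)/[CH:4]=[NH+:9]\[CH-:2]C>>C=[C:1]1C[C:7](O)=[CH:4][NH:9][CH:2]1C`.

Now I read the reactant, `C=[C:1]1C[C@@:7]1(O)/[CH:4]=[NH+:9]\[CH-:2]C`. C1 carries a methylene group outside the ring and sits in a three-membered ring with C7 and one methylene carbon. C7 holds the hydroxyl group and the side chain. The chain runs from C7 to C4, then to N9, then to C2. N9 is drawn with a positive charge, C2 with a negative one, and C2 bears a methyl group.

I follow the atoms round. C2 joins C1. C1 lets go of C7. The small ring is gone, and the ring methylene still links C1 to C7. So the product `C=[C:1]1C[C:7](O)=[CH:4][NH:9][CH:2]1C` has a six-membered ring: C1, the methylene carbon, C7, C4, N9, C2. The formal charges are gone in the drawing. C7-C4 rises to a double bond, and C4-N9 drops to a single bond. The hydroxyl group stays on C7, the methyl group stays on C2, and the methylene group outside the ring stays on C1.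

The saddle point and the minima on both sides of it were optimised at B3LYP-D3(BJ)/def2-SVP. Every other level here is a single point on those geometries.

What do I want to know? How high is the barrier? By how much does the number differ when I take it at another level? What does the dispersion term do?

I fix the convention before any energy: energies are given in electronic energy at B3LYP-D3(BJ)/def2-SVP in the gas phase, unless something else is named, and a barrier is counted from the minimum at the reactant end of the path.

I take the dispersion term as my opening item. At B3LYP-D3(BJ)/def2-SVP, in electronic energy, the D3(BJ) dispersion term lowers the barrier, counted from the minimum at the reactant end of the path, by 1.6 kcal/mol.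

Next I go to the other levels, one name at a time. Set against B3LYP-D3(BJ)/def2-SVP, M06-2X/def2-TZVP//B3LYP-D3(BJ)/def2-SVP moves the barrier, counted from the minimum at the reactant end of the path, by 0.6 kcal/mol, which counts as about the same, both in electronic energy in the gas phase.

Then the remaining level. Set against B3LYP-D3(BJ)/def2-SVP, ωB97M-V/def2-TZVP//B3LYP-D3(BJ)/def2-SVP moves the barrier, counted from the minimum at the reactant end of the path, by 0.2 kcal/mol, which counts as about the same, both in electronic energy in the gas phase.

With the shifts stated, I turn to the barriers themselves, in the same sequence of levels. For the ring opening and closing of this step, on the geometries optimised at B3LYP-D3(BJ)/def2-SVP, the saddle point's and those of the minima on both sides, the barrier in electronic energy above the minimum at the reactant end of the path in the gas phase comes to 17.0 kcal/mol at B3LYP-D3(BJ)/def2-SVP, 18.5 kcal/mol at B3LYP/def2-SVP, 17.6 kcal/mol at M06-2X/def2-TZVP and 16.8 kcal/mol at ωB97M-V/def2-TZVP.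

The reaction energies get their own paragraph. How does the product minimum stand against the reactant minimum? At the geometry's own level the calculation finds a reaction energy of -69.9 kcal/mol in electronic energy between the minima at the two ends of the path at B3LYP-D3(BJ)/def2-SVP in the gas phase. With the dispersion term left out I read a reaction energy of -68.1 kcal/mol in electronic energy between the minima at the two ends of the path at B3LYP/def2-SVP//B3LYP-D3(BJ)/def2-SVP in the gas phase. The next single point yields a reaction energy of -73.2 kcal/mol in electronic energy between the minima at the two ends of the path at M06-2X/def2-TZVP//B3LYP-D3(BJ)/def2-SVP in the gas phase. The remaining single point comes out as a reaction energy of -77.0 kcal/mol in electronic energy between the minima at the two ends of the path at ωB97M-V/def2-TZVP//B3LYP-D3(BJ)/def2-SVP in the gas phase.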